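Two groups share one carbon in the reactant of `O=[C:5]1[CH2:4][C@@:3](c2ccncc2)(C(F)(F)F)[O:6]1>>O=[C:5]=[O:6].FC(F)(F)[C:3](c1ccncc1)=[CH2:4]`: on C3 you find a trifluoromethyl group and a pyridine ring, joined through the ring carbon opposite its nitrogen. As drawn, from left to right, this step is a loss of carbon dioxide from a beta-lactone ([2+2] cycloreversion to an alkene).

What is the molecule on the left, then? It is built on a four-membered ring of three carbons and one oxygen. Start from C3 and you meet the methylene carbon C4, then the carbonyl carbon C5, then the ring oxygen O6, which is bonded back to C3. C3 is a stereocentre as drawn, with four different neighbours: C4, O6, the trifluoromethyl carbon and the pyridine ring. C4 carries two hydrogens beside its two ring neighbours. C5 carries the carbonyl oxygen outside the ring, and its bond to O6 makes up the ester link of the lactone.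

What stands on the right? You have two separate molecules. One is carbon dioxide, whose carbon is C5 and whose two oxygens are O6 and the former carbonyl oxygen. The other is an alkene: C3 now has three neighbours, the trifluoromethyl carbon, the pyridine ring and C4, and C4 is its methylene end.

Which bonds are gone? Two bonds break: C4-C5 breaks, and C3-O6 breaks. What is new on the product side? C4-C3 rises to a double bond, and O6-C5 rises to a double bond.

The geometries come from B3LYP-D3(BJ)/def2-SVP and stay the same at both levels; a reaction energy is the difference between the separate, relaxed molecules of the two sides; all energies are electronic energies in the gas phase. The reaction energy of this step is -14.9 kcal/mol at B3LYP/def2-SVP, -10.7 kcal/mol at B3LYP-D3(BJ)/def2-SVP: a shift of +4.2 kcal/mol. For this class (172 counted steps), the median shift is +4.2 kcal/mol and eight of ten fall between +3.4 kcal/mol and +4.8 kcal/mol; this step, one of those counted, lies inside that span. Given a further step of the class, add 4.2 kcal/mol to its reaction energy at B3LYP/def2-SVP to estimate the one at B3LYP-D3(BJ)/def2-SVP, give or take 0.8 kcal/mol, as far as that span reaches from the median; the margin is on the shift between the two levels alone, not on how accurate either level is. On this step -14.9 kcal/mol plus 4.2 kcal/mol gives -10.7 kcal/mol, which is the value computed at B3LYP-D3(BJ)/def2-SVP to the tenth.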